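The forecaster could see the two drawn reactants, the drawn product, and the list of bonds that change; no energy, no length and no bond order of the calculation was in view. The reaction is `O=[N+]([O-])c1ccc([C:1]#[N+:8][O-:4])cc1.COC[CH:2]=[CH2:9]>>COC[C@H:2]1[O:4][N:8]=[C:1](c2ccc([N+](=O)[O-])cc2)[CH2:9]1`. In the naming used from here on, partner A is `O=[N+]([O-])c1ccc([C:1]#[N+:8][O-:4])cc1`, which bears C1, O4 and N8, and partner B is `[CH2:9]=[CH:2]COC`, which bears C2 and C9. Read off the structures, partner A carries a linear chain of carbon, nitrogen and oxygen on a benzene ring, with a nitro group at the opposite position of that ring. Partner B is a terminal alkene whose inner carbon C2 bears a methoxymethyl group, while C9 is the unsubstituted methylene end. Two bonds form: C1-C9 is a new bond between carbon atoms, and O4-C2 is a new bond from the oxygen end of the chain to the substituted alkene carbon. The product is a ring of five atoms in which C2, with its ether side chain, stands next to O4.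

The forecaster reasoned that the nitro group would pull electron density out of the chain and lower its frontier orbitals. It reasoned that the leading orbital interaction should then run from the occupied orbital of the alkene to the empty orbital of the nitro compound. That interaction was expected to be strongest between C1 and C9. The forecaster concluded that the carbon-carbon contact should be the tighter of the two at the saddle point, and that the carbon-oxygen contact should be the longer one. On the look of the saddle point, the forecaster argued that the linear chain would have to bend and that both alkene carbons would have to pyramidalise. The forecaster judged that this cost of deformation should put the transition state in the central region of the path. For the barrier, the forecaster thought that the nitro group should bring some relief compared with an aryl ring lacking it, and it expected a moderate climb from the complex of the two molecules.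

The calculation locates one saddle point between the two ends, and the path runs in one stage. At that point the reacting atoms form a ring of five atoms, and the vibrational analysis returns a single imaginary frequency of 380i cm-1. The geometry comes next, bond by bond. The optimised structure has a C1-C9 distance of 2.23 Å at the transition state. On this carbon-carbon contact, the forecast of 2.15 Å for C1-C9 came out 0.08 Å too short, which counts as a hit. The other new bond shows an O4-C2 distance of 2.41 Å. The forecast of 2.45 Å for O4-C2 came out 0.04 Å too long, which counts as a hit.

How far the bonding has changed at this geometry is a question for the bond orders; the charges are IAO charges and the bond orders are of Wiberg's kind, in the IAO basis, at B3LYP-D3(BJ)/def2-SVP. Among the forming bonds the analysis finds C1-C9 with a bond order of 0.28 at the transition state and O4-C2 with a bond order of 0.18. Expressed as progress, on average the two forming bonds stand at 24% of their change in bond order. The remaining three bonds of the five-atom ring appear as C1-N8 with a bond order of 2.05, C9-C2 with a bond order of 1.68 and N8-O4 with a bond order of 1.43. As to where on the path this saddle point lies, the blind forecast that the transition state would be central does not hold: the saddle point is early.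

The energies remain, and their convention has to be fixed: barriers are counted from the complex of the two partners; unless something else is named they are given in electronic energy, in the gas phase, at ωB97M-V/def2-TZVP//B3LYP-D3(BJ)/def2-SVP. The deformation of the two molecules is split by partner, and the electronic distortion energy of partner A at B3LYP-D3(BJ)/def2-SVP in the gas phase, 17.1 kcal/mol, is larger than that of partner B, 3.5 kcal/mol. Against this cost stands an electronic interaction energy of -14.7 kcal/mol between the two distorted partners at the transition state at B3LYP-D3(BJ)/def2-SVP in the gas phase. The orbital energies of the separate partners are also available, and the gap from the HOMO of partner B to the LUMO of partner A at B3LYP-D3(BJ)/def2-SVP, 3.7 eV, is smaller than the gap from the HOMO of partner A to the LUMO of partner B at B3LYP-D3(BJ)/def2-SVP, 7.6 eV. The reaction as a whole comes out with a -47.2 kcal/mol reaction energy in electronic energy between the minima at the two ends of the path at ωB97M-V/def2-TZVP//B3LYP-D3(BJ)/def2-SVP in the gas phase. For the climb to the saddle point the computed result is an 18.0 kcal/mol barrier in electronic energy above the complex of the two partners at ωB97M-V/def2-TZVP//B3LYP-D3(BJ)/def2-SVP in the gas phase. With respect to this height, the blind forecast of 12.5 kcal/mol for the barrier in electronic energy above the complex of the two partners at ωB97M-V/def2-TZVP//B3LYP-D3(BJ)/def2-SVP in the gas phase came out 5.5 kcal/mol too low.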